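`COc1ccc([C:6]2=[CH:9][O:8][C:7]2(C)C)cc1>>COc1ccc([C:6]([CH:9]=[O:8])=[C:7](C)C)cc1`

`C[C:7]1(C)[O:8][CH:9]=[C:6]1C(=O)C(F)(F)F>>C[C:7](C)=[C:6](C(=O)C(F)(F)F)[CH:9]=[O:8]`

The two reactions drawn here belong to one class: read from left to right, each is a four-electron ring opening of a 2H-oxete.

The group on C6 is the single change between the two structures: a 4-methoxyphenyl ring in the 4-methoxyphenyl member, a trifluoroacetyl group in the trifluoroacetyl member. Each reactant contains a four-membered ring of three carbons and one oxygen. Around this ring, C6 is bonded to C7 and joined by a double bond to C9, C9 carries a hydrogen and is bonded to O8, and O8 closes the ring at C7, which bears two methyl groups. In both members the one bond that breaks is O8-C7, which opens the ring. O8-C9 rises to a double bond, C6-C7 rises to a double bond, and C9-C6 drops to a single bond. The changed group thus stands directly on a reacting atom: C6 keeps its three neighbours while two of its bonds change order, and it lies next to C7, an end of the breaking bond. Each product is an open-chain aldehyde, with C9 and O8 forming the aldehyde group on C6, and with C7 and its two methyl groups at the other end of the new carbon-carbon double bond.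

For either member a barrier is the height above the reactant at its lowest located minimum; at 1.0 kcal/mol or less a gap counts as too close to call; the kind of energy and the medium stay the same throughout: electronic energy, in the gas phase; the energies at both levels rest on the geometries optimised at B3LYP-D3(BJ)/def2-SVP.

At M06-2X/def2-TZVP one finds a barrier of 31.1 kcal/mol for the 4-methoxyphenyl member and of 24.8 kcal/mol for the trifluoroacetyl member: the two lie 6.3 kcal/mol apart, and the trifluoroacetyl member has the lower barrier.

The 4-methoxyphenyl member comes to a barrier of 28.6 kcal/mol at ωB97M-V/def2-TZVP, the trifluoroacetyl member to one of 22.4 kcal/mol; between the two lies a gap of 6.2 kcal/mol, the trifluoroacetyl member being the lower.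

Going from M06-2X/def2-TZVP to ωB97M-V/def2-TZVP, the barrier of the 4-methoxyphenyl member moves by -2.5 kcal/mol, that of the trifluoroacetyl member by -2.4 kcal/mol; taken as the trifluoroacetyl member's barrier less the 4-methoxyphenyl member's, the gap is -6.3 kcal/mol at M06-2X/def2-TZVP and -6.2 kcal/mol at ωB97M-V/def2-TZVP, a move of 0.1 kcal/mol.

Among 368 counted pairs that 264 reactions of the class form, the sizes of the moves have these medians: 2.6 kcal/mol for a barrier, 0.2 kcal/mol for a gap; for eight of ten gaps the move is 0.4 kcal/mol or less; among the 296 pairs with a called gap at M06-2X/def2-TZVP the order is the same at ωB97M-V/def2-TZVP for 288, the other way round for none and too close to call for 8; the count holds this pair too.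

If a further pair of this class is in question, the gap at M06-2X/def2-TZVP carries over to ωB97M-V/def2-TZVP as it is, within 0.4 kcal/mol in eight cases of ten; a barrier by itself moves by 2.6 kcal/mol in the median, at least twice as far as a gap (0.2 kcal/mol); these numbers are on the change of level alone, not on how true either level is.

With 0.1 kcal/mol, the move of this pair's gap lies within the 0.4 kcal/mol that eight of ten keep; and the order stands: the lower barrier is the trifluoroacetyl member's at M06-2X/def2-TZVP and at ωB97M-V/def2-TZVP.

How often such an estimate holds was counted on some computed cases of the class; for further cases it may hold less often.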